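Which bonds change in `[H]/N=C1/[N:7](/[CH:9]=[N:1]/C)[CH2:2]1>>[H]/N=C1/[N:7]=[CH:9][N:1](C)[CH2:2]1`, and how far can I rely on the barrier of this step?

C2-N1 has to be made and C2-N7 has to be broken. In this step, as in every member of its class, a carbon-nitrogen bond forms, a carbon-nitrogen bond breaks, a carbon-nitrogen single bond becomes a double bond and a carbon-nitrogen double bond becomes a single bond; the members are steps that start from one molecule, all from two public data sets and recomputed here. In the steps of one class the same bonds change and the same ones share an atom; the members have at most 9 non-hydrogen atoms.

Let us begin with the reactant and read it slowly. It has a three-membered ring made of N7, the methylene carbon C2 and an unlabelled carbon, and that unlabelled carbon carries an imine outside the ring, with a hydrogen on the imine nitrogen. C2 has two hydrogens and is bonded to N7 and to the imine carbon. N7 bears a side chain outside the ring. In that chain C9 has one hydrogen, a single bond to N7 and a double bond to N1, and N1 carries a methyl group.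

Now the step itself. The methylene carbon C2 passes from N7 to N1, and at the saddle point the reacting atoms form a ring of four atoms. C9-N7 rises to a double bond and N1-C9 drops to a single bond. The new ring of the product has five atoms: the imine carbon, N7, C9, N1 and C2. N1 now bears three carbons, C2, C9 and the methyl carbon.

Barriers from the minimum at the reactant end of the path, in electronic energy, in the gas phase, on geometries optimised at B3LYP-D3(BJ)/def2-SVP. +5.7 kcal/mol: by so much this step's barrier moves from B3LYP-D3(BJ)/def2-SVP, 38.0 kcal/mol, to ωB97M-V/def2-TZVP, 43.7 kcal/mol. That move has a median of -0.6 kcal/mol in its class (83 steps computed alike) and runs from -2.2 kcal/mol to +4.5 kcal/mol in eight of ten: this step lies over the upper end of that span. The class moves by -0.6 kcal/mol in the median, by less than its allowance; on a single step the median may help or not; for a next step computed alike expect the barrier at ωB97M-V/def2-TZVP within 5.1 kcal/mol of its barrier at B3LYP-D3(BJ)/def2-SVP plus the class's median: in the class itself that held for eight of ten or more of the steps. This step itself: 38.0 kcal/mol at B3LYP-D3(BJ)/def2-SVP against 43.7 kcal/mol at ωB97M-V/def2-TZVP, 5.7 kcal/mol apart; with the median added 37.4 kcal/mol, 6.3 kcal/mol apart: outside the allowance; on this step the median added makes the miss larger, not smaller. This step is itself among the 83 steps counted.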